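In `CCC[C:7]([CH:8]=[CH2:5])=[CH2:6].FC(F)[CH:9]=[O:3]>>CCC[C:7]1=[CH:8][CH2:5][C@@H:9](C(F)F)[O:3][CH2:6]1`, C5-C9 forms and C6-O3 forms; these are the two new bonds. No bond is drawn as breaking outright. C9-O3 drops to a single bond, C5-C8 drops to a single bond, C7-C6 drops to a single bond, and C8-C7 rises to a double bond. The step drawn here, read from left to right, is a hetero-Diels-Alder reaction of a diene with a heterodienophile. The ring of the product, read off the drawing, has six atoms: C7, C8, C5, C9, O3 and C6 in turn. The difluoromethyl group stands on C9 and the propyl chain on C7.

Where was the saddle point found? It and the minima on both sides were optimised at B3LYP-D3(BJ)/def2-SVP in the gas phase. At the saddle point the reacting atoms form a ring of six atoms, and the shape is exo, with difluoromethyl as the reference group. Every other level named below is a single point on these optimised structures.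

How high is the barrier at the level of the optimisation, and what does the reaction energy come to? Unless something else is named, barriers are counted from the separated molecules and given in electronic energy, in the gas phase, at B3LYP-D3(BJ)/def2-SVP. The calculation assigns the step a barrier of 11.1 kcal/mol in electronic energy above the separated molecules at B3LYP-D3(BJ)/def2-SVP in the gas phase. From end to end, the step carries a -35.6 kcal/mol reaction energy in electronic energy between the separate, relaxed molecules of the two sides at B3LYP-D3(BJ)/def2-SVP in the gas phase.

What comes out when only the basis set changes? The next level is B3LYP-D3(BJ)/def2-TZVP, which keeps the functional of the optimisation. This single point gives a barrier of 17.0 kcal/mol in electronic energy above the separated molecules at B3LYP-D3(BJ)/def2-TZVP//B3LYP-D3(BJ)/def2-SVP in the gas phase. For the two sides of the step it yields a -27.9 kcal/mol reaction energy in electronic energy between the separate, relaxed molecules of the two sides at B3LYP-D3(BJ)/def2-TZVP//B3LYP-D3(BJ)/def2-SVP in the gas phase. In electronic energy in the gas phase, the change from B3LYP-D3(BJ)/def2-SVP to B3LYP-D3(BJ)/def2-TZVP//B3LYP-D3(BJ)/def2-SVP raises the barrier, counted from the separated molecules, by 5.9 kcal/mol.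

What happens when the functional changes and this basis set stays? The level to take up is M06-2X/def2-TZVP. Its single point comes to a barrier of 18.9 kcal/mol in electronic energy above the separated molecules at M06-2X/def2-TZVP//B3LYP-D3(BJ)/def2-SVP in the gas phase. The two sides of the step are separated by a -36.3 kcal/mol reaction energy in electronic energy between the separate, relaxed molecules of the two sides at M06-2X/def2-TZVP//B3LYP-D3(BJ)/def2-SVP in the gas phase. In electronic energy in the gas phase, the change from B3LYP-D3(BJ)/def2-SVP to M06-2X/def2-TZVP//B3LYP-D3(BJ)/def2-SVP raises the barrier, counted from the separated molecules, by 7.8 kcal/mol.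

And with a third functional on that basis set? Now the level is ωB97M-V/def2-TZVP. The saddle point receives a barrier of 19.2 kcal/mol in electronic energy above the separated molecules at ωB97M-V/def2-TZVP//B3LYP-D3(BJ)/def2-SVP in the gas phase. The step as a whole receives a -35.3 kcal/mol reaction energy in electronic energy between the separate, relaxed molecules of the two sides at ωB97M-V/def2-TZVP//B3LYP-D3(BJ)/def2-SVP in the gas phase. In electronic energy in the gas phase, the change from B3LYP-D3(BJ)/def2-SVP to ωB97M-V/def2-TZVP//B3LYP-D3(BJ)/def2-SVP raises the barrier, counted from the separated molecules, by 8.1 kcal/mol.

Which numbers belong to the remaining level, where functional and basis set both differ from those above? That level is ωB97X-D/6-311+G(d,p). Its single point yields a barrier of 18.7 kcal/mol in electronic energy above the separated molecules at ωB97X-D/6-311+G(d,p)//B3LYP-D3(BJ)/def2-SVP in the gas phase. For the step from end to end it yields a -35.0 kcal/mol reaction energy in electronic energy between the separate, relaxed molecules of the two sides at ωB97X-D/6-311+G(d,p)//B3LYP-D3(BJ)/def2-SVP in the gas phase. In electronic energy in the gas phase, the change from B3LYP-D3(BJ)/def2-SVP to ωB97X-D/6-311+G(d,p)//B3LYP-D3(BJ)/def2-SVP raises the barrier, counted from the separated molecules, by 7.6 kcal/mol.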